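In `[CH3:5][OH:8].C[C:4](C)=[N:2]c1ccc(Br)cc1>>[CH2:5]=[O:8].C[CH:4](C)[NH:2]c1ccc(Br)cc1`, the bonds H5-C4 and H8-N2 have to be made and the bonds H5-C5 and O8-H8 have to be broken. As drawn, from left to right, this step is an uncatalysed transfer of two hydrogens from an alcohol to an imine.

What are the two molecules? One is methanol, `[CH3:5][OH:8]`: its one carbon, C5, bears three hydrogens and the hydroxyl oxygen O8. H5 is one of the three hydrogens on C5, and H8 is the hydroxyl hydrogen on O8. The other is an imine, `C[C:4](C)=[N:2]c1ccc(Br)cc1`. Its carbon C4 carries two methyl groups and a double bond to N2, and N2 carries a phenyl ring with a bromine para to the nitrogen.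

Which atoms give up hydrogen, and which receive it? C5 and O8 are neighbours, and each gives up one hydrogen: H5 leaves C5 and H8 leaves O8. C4 and N2 are neighbours too, and each receives one: H5 arrives at C4 and H8 arrives at N2. H5 passes from carbon to carbon, H8 from oxygen to nitrogen.

What happens between the heavy atoms? C5-O8 rises to a double bond. C4-N2 drops to a single bond.

What stands at the reacting atoms beyond these hydrogens? C5 has no carbon substituent, only its two remaining hydrogens. O8 has no other substituent at all. C4 has its two methyl groups, and N2 has its aryl ring. The bromine is bonded to a ring carbon, and none of the four reacting heavy atoms bears it.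

What comes out? Formaldehyde, `[CH2:5]=[O:8]`, and a secondary amine, `C[CH:4](C)[NH:2]c1ccc(Br)cc1`, in which C4 now bears the former H5 and N2 now bears the former H8.

Electronic energies in the gas phase, barriers from the separated molecules; both levels on geometries from B3LYP-D3(BJ)/def2-SVP. This step's barrier reads 19.0 kcal/mol at B3LYP-D3(BJ)/def2-SVP and 30.7 kcal/mol at ωB97M-V/def2-TZVP, a move by +11.7 kcal/mol. Its class, 50 steps computed alike, has a median of +10.6 kcal/mol for that change, with eight of ten from +10.3 kcal/mol to +12.3 kcal/mol: this step lies inside that span. In eight of ten or more of these steps the class's median, added to the barrier at B3LYP-D3(BJ)/def2-SVP, gave the barrier at ωB97M-V/def2-TZVP to within 1.7 kcal/mol: on a next step of the class computed alike allow for that much. This step's own sum, 29.6 kcal/mol, misses its barrier at ωB97M-V/def2-TZVP by 1.1 kcal/mol: within the allowance; taken as it is, the barrier at B3LYP-D3(BJ)/def2-SVP misses that at ωB97M-V/def2-TZVP by 11.7 kcal/mol; this step is itself among the 50 steps counted.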